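The drawn reaction is `Cl/[CH:3]=[CH:2]/[CH:1]=[CH2:8].CC(=O)OC[CH:6]=[O:9]>>CC(=O)OC[C@H:6]1[C@@H:3](Cl)[CH:2]=[CH:1][CH2:8][O:9]1`. Chlorine sits on C3, a terminal carbon of the diene, and C8 at the other terminus carries only hydrogens. On the aldehyde, C6 bears the acetoxymethyl group and one hydrogen, and O9 is the carbonyl oxygen. As drawn, from left to right, this step is a hetero-Diels-Alder reaction of a diene with a heterodienophile. Two bonds form, C3-C6 and C8-O9, and a six-membered ring closes that holds O9, C6, C3, C2, C1 and C8. C3-C2, C1-C8 and C6-O9 each drop to a single bond, and C2-C1 rises to a double bond. The transition state in the calculation is endo, with the acetoxymethyl group as reference, and its reacting atoms form a ring of six atoms.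

How high is the barrier of this step? Which kind of energy is meant by that number, and from which starting point is it counted? Energies are given in electronic energy at ωB97M-V/def2-TZVP//B3LYP-D3(BJ)/def2-SVP in the gas phase and a barrier is counted from the separated molecules, unless something else is named. This saddle point carries a barrier of 23.8 kcal/mol above the separated molecules, in electronic energy at ωB97M-V/def2-TZVP//B3LYP-D3(BJ)/def2-SVP in the gas phase.

The next kind of energy gives a barrier of 26.2 kcal/mol above the separated molecules, in electronic energy with zero-point energy at ωB97M-V/def2-TZVP//B3LYP-D3(BJ)/def2-SVP in the gas phase. The enthalpy of activation is the difference in enthalpy between the transition state and the starting molecules. For this step the calculation arrives at a barrier of 25.0 kcal/mol above the separated molecules, in enthalpy at ωB97M-V/def2-TZVP//B3LYP-D3(BJ)/def2-SVP in the gas phase. Free energy is the next kind, and the step carries a barrier of 40.3 kcal/mol above the separated molecules, in free energy (harmonic, 1 atm) at ωB97M-V/def2-TZVP//B3LYP-D3(BJ)/def2-SVP in the gas phase. The treatment of low modes is a separate choice, and with it the step comes to a barrier of 40.6 kcal/mol above the separated molecules, in free energy (low modes after Grimme, 1 atm) at ωB97M-V/def2-TZVP//B3LYP-D3(BJ)/def2-SVP in the gas phase. The standard state is the remaining choice, and the harmonic treatment stands at a barrier of 38.4 kcal/mol above the separated molecules, in free energy (harmonic, 1 M) at ωB97M-V/def2-TZVP//B3LYP-D3(BJ)/def2-SVP in the gas phase. The low-mode treatment with that same standard state stands at a barrier of 38.7 kcal/mol above the separated molecules, in free energy (low modes after Grimme, 1 M) at ωB97M-V/def2-TZVP//B3LYP-D3(BJ)/def2-SVP in the gas phase.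

Where does the count begin? The separated molecules are one zero, and the complex of the two partners, the minimum at the reactant end of the path, is another. The second zero gives a barrier of 26.5 kcal/mol above the complex of the two partners, in electronic energy at ωB97M-V/def2-TZVP//B3LYP-D3(BJ)/def2-SVP in the gas phase. Its free-energy counterpart is a barrier of 32.1 kcal/mol above the complex of the two partners, in free energy (harmonic, 1 atm) at ωB97M-V/def2-TZVP//B3LYP-D3(BJ)/def2-SVP in the gas phase. How far apart do the two zeros lie? Counted from the complex of the two partners the barrier in electronic energy at B3LYP-D3(BJ)/def2-SVP in the gas phase is 5.6 kcal/mol higher than counted from the separated molecules. Keep basis-set superposition in mind: with a double-zeta basis, partners that sit close use each other's basis functions, so the complex and the saddle point both come out a few kcal/mol too low relative to the separated molecules.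

Where does the step lead? The path closes with a -19.7 kcal/mol reaction energy between the minima at the two ends of the path, in electronic energy at B3LYP-D3(BJ)/def2-SVP in the gas phase. The step ends with a -22.4 kcal/mol reaction energy between the minima at the two ends of the path, in electronic energy at ωB97M-V/def2-TZVP//B3LYP-D3(BJ)/def2-SVP in the gas phase.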